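`ClC(Cl)=[C:7]([NH+:9]1CCCC1)[O-:6].[OH2:8]`

Reading the drawing first: a saturated five-membered ring holds a nitrogen that carries a proton and a formal plus charge. That nitrogen, N9, is bonded to C7. C7 also bears O6, which has a formal minus charge, and C7 is double-bonded to a carbon with two chlorines on it. The partner is plain water, O8 with H8 on it.

Written out, the step is `ClC(Cl)=[C:7]([NH+:9]1CCCC1)[O-:6].[OH2:8]>>ClC(Cl)=[C:7]([N:9]1CCCC1)[OH:6].[OH2:8]`.

Reading across both sides, H9-N9 breaks and H9-O8 forms, while O8-H8 breaks and O6-H8 forms. That makes two bonds formed and two broken. The ring, the chlorines and the heavy-atom skeleton stay as drawn, and the water on the right has H9 where H8 was.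

As drawn, from left to right, this step is a proton transfer step of an addition of a nitrogen nucleophile to a heterocumulene (the proton moves in the zwitterion over one relay molecule).

What should this cost, from the structures alone? The forecaster reasoned that N9 would be a strong proton donor and that O6 would be a strong proton acceptor. It pictured one water molecule bridging the two ends in a cyclic arrangement. It assumed that both protons would shift in one motion. The forecaster expected the encounter complex to be stabilising, so the saddle point should lie close in energy to the separated molecules. The forecaster reasoned that the neutral product would remove the charge separation, and it concluded that the step should run downhill.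

Now for actual numbers. For every energy below, the level is ωB97M-V/def2-TZVP//B3LYP-D3(BJ)/ma-def2-SVP (with p functions on hydrogen) in a conductor-like polarizable continuum model of water and the energies are given in electronic energy, unless something else is named; a barrier is counted from the separated molecules; the geometries were optimised in that medium too.

Bottom rung: bare electronic energy. The calculation gives a barrier of 7.1 kcal/mol in electronic energy above the separated molecules at ωB97M-V/def2-TZVP//B3LYP-D3(BJ)/ma-def2-SVP (with p functions on hydrogen) in a conductor-like polarizable continuum model of water.

The blind forecast of 1.0 kcal/mol for the barrier in electronic energy above the separated molecules at ωB97M-V/def2-TZVP//B3LYP-D3(BJ)/ma-def2-SVP (with p functions on hydrogen) in a conductor-like polarizable continuum model of water came out 6.1 kcal/mol too low.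

Next rung: zero-point energy. Here the step has a barrier of 4.9 kcal/mol in electronic energy with zero-point energy above the separated molecules at ωB97M-V/def2-TZVP//B3LYP-D3(BJ)/ma-def2-SVP (with p functions on hydrogen) in a conductor-like polarizable continuum model of water.

Then thermal terms, as enthalpy. This kind leaves a barrier of 3.3 kcal/mol in enthalpy above the separated molecules at ωB97M-V/def2-TZVP//B3LYP-D3(BJ)/ma-def2-SVP (with p functions on hydrogen) in a conductor-like polarizable continuum model of water.

With every mode harmonic, the step comes to a barrier of 16.7 kcal/mol in free energy (harmonic, 1 atm) above the separated molecules at ωB97M-V/def2-TZVP//B3LYP-D3(BJ)/ma-def2-SVP (with p functions on hydrogen) in a conductor-like polarizable continuum model of water.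

The free energy of activation is the free energy difference between the saddle point and the separated molecules.

Now the low modes get their separate treatment. That version reads as a barrier of 15.8 kcal/mol in free energy (low modes after Grimme, 1 atm) above the separated molecules at ωB97M-V/def2-TZVP//B3LYP-D3(BJ)/ma-def2-SVP (with p functions on hydrogen) in a conductor-like polarizable continuum model of water.

Last rung: the standard state, for both treatments of the modes. The harmonic entry is a barrier of 14.8 kcal/mol in free energy (harmonic, 1 M) above the separated molecules at ωB97M-V/def2-TZVP//B3LYP-D3(BJ)/ma-def2-SVP (with p functions on hydrogen) in a conductor-like polarizable continuum model of water. Its partner is a barrier of 13.9 kcal/mol in free energy (low modes after Grimme, 1 M) above the separated molecules at ωB97M-V/def2-TZVP//B3LYP-D3(BJ)/ma-def2-SVP (with p functions on hydrogen) in a conductor-like polarizable continuum model of water.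

Next I keep the geometries and swap the functional. The barrier in electronic energy above the separated molecules in a conductor-like polarizable continuum model of water, always with the saddle point and the minima on both sides as optimised at B3LYP-D3(BJ)/ma-def2-SVP (with p functions on hydrogen), comes to 5.8 kcal/mol at B3LYP-D3(BJ)/ma-def2-SVP (with p functions on hydrogen), 4.9 kcal/mol at PBE0-D3(BJ)/def2-TZVP, 9.0 kcal/mol at ωB97X-D/def2-TZVP and 7.1 kcal/mol at ωB97M-V/def2-TZVP.

Finally, where the step leads. The calculation has a -1.4 kcal/mol reaction energy in electronic energy between the separate, relaxed molecules of the two sides at ωB97M-V/def2-TZVP//B3LYP-D3(BJ)/ma-def2-SVP (with p functions on hydrogen) in a conductor-like polarizable continuum model of water.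

The blind forecast of -9.0 kcal/mol for the reaction energy in electronic energy between the separate, relaxed molecules of the two sides at ωB97M-V/def2-TZVP//B3LYP-D3(BJ)/ma-def2-SVP (with p functions on hydrogen) in a conductor-like polarizable continuum model of water came out 7.6 kcal/mol too low.

Two more entries belong to the ends of the path itself. One is a 0.7 kcal/mol reaction energy in electronic energy between the minima at the two ends of the path at B3LYP-D3(BJ)/ma-def2-SVP (with p functions on hydrogen) in a conductor-like polarizable continuum model of water. The other is a -0.9 kcal/mol reaction energy in electronic energy between the minima at the two ends of the path at ωB97M-V/def2-TZVP//B3LYP-D3(BJ)/ma-def2-SVP (with p functions on hydrogen) in a conductor-like polarizable continuum model of water.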